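The forecaster pictured a ring closure in one pass as soon as it saw the two structures. On one side stands `[CH2:3]=[CH:6]/[CH:5]=[CH:4]/OC`, a chain of four carbons with a methoxy group at one end. On the other stands `C=CC(=O)[CH:8]=[CH2:7]`, a ketone with a vinyl arm on either side of the carbonyl group. Partner A is `[CH2:3]=[CH:6]/[CH:5]=[CH:4]/OC`, which bears C3, C4, C5 and C6, and partner B is `C=CC(=O)[CH:8]=[CH2:7]`, which bears C7 and C8. As drawn, the bonds C3-C8 and C4-C7 form, C6-C5 rises to a double bond, C3-C6, C4-C5 and C7-C8 drop to single bonds, and the product `C=CC(=O)[C@@H:8]1[CH2:3][CH:6]=[CH:5][C@@H:4](OC)[CH2:7]1` is a six-membered ring that carries the methoxy group on C4 and the acyl group on C8.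

The forecaster reasoned that the methoxy group on C4 would push electron density toward the remote end of the chain, C3. It reasoned that the carbonyl group would pull density out of the reacting vinyl arm and that C7 would be the carbon keenest to accept electrons. In the pairing asked about, the forecaster thought the two influences would work against each other. It expected the electronic matching to be poorer than in the other orientation, so the barrier should come out somewhat raised. The forecaster assumed that the cost of bringing two free molecules into one arrangement would add to the free energy as well. For the geometry, it expected only a mild unevenness between the new bonds, with C4-C7 guessed as the tighter contact and C3-C8 as the wider one. With both contacts still long, the transition state should lie early on the way to the product.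

Now to the calculated saddle point, where the reacting atoms form a ring of six atoms in the exo arrangement, with the ketone's carbonyl group s-cis to the reacting C7-C8 double bond. The optimised structure has C3-C8 at 2.39 Å at the transition state. On this contact, the forecast of 2.30 Å for C3-C8 was 0.09 Å too short, which counts as a hit. The other new bond appears as C4-C7 at 2.08 Å. The forecast of 2.17 Å for C4-C7 was 0.09 Å too long, which counts as a hit.

How far have the bonds come at that point? A word on definitions: charges are IAO charges and bond orders are Wiberg bond orders in the IAO basis, at B3LYP-D3(BJ)/def2-SVP. By that count, C3-C8 has made 30% of its change in bond order at the transition state, and C4-C7 has made 44% of its change in bond order. Across the pair, the two forming bonds have made 37% of their change in bond order on average. As for where the saddle point lies on the path, the blind forecast that the transition state would be early holds: the saddle point is early.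

What remains is the height of the climb. For the energies, what follows is free energy (low modes after Grimme, 1 atm) at ωB97M-V/def2-TZVP on geometries from B3LYP-D3(BJ)/def2-SVP in the gas phase wherever nothing else is named, with each barrier counted from the separated molecules. The calculation finds a -24.3 kcal/mol reaction energy in free energy (low modes after Grimme, 1 atm) between the separate, relaxed molecules of the two sides at ωB97M-V/def2-TZVP//B3LYP-D3(BJ)/def2-SVP in the gas phase. The step itself has a barrier in free energy (low modes after Grimme, 1 atm) above the separated molecules at ωB97M-V/def2-TZVP//B3LYP-D3(BJ)/def2-SVP in the gas phase that comes to 31.5 kcal/mol. Set against that figure, the blind forecast of 27.5 kcal/mol for the barrier in free energy (low modes after Grimme, 1 atm) above the separated molecules at ωB97M-V/def2-TZVP//B3LYP-D3(BJ)/def2-SVP in the gas phase was 4.0 kcal/mol too low.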